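Start with the bonds that have to change, and keep the drawing in front of you: `c1csc(/[CH:1]=[CH:9]/[CH:2]=[CH2:7])c1.FC[CH:8]=[O:3]>>FC[C@H:8]1[C@@H:1](c2cccs2)[CH:9]=[CH:2][CH2:7][O:3]1`. Two bonds form, C1-C8 and C7-O3. Look at the left side. The first molecule carries a five-membered sulfur ring on a chain of four carbons, with double bonds in C1-C9 and C2-C7. The second is a small carbonyl compound, with a fluoromethyl group on C8 and a double bond in C8-O3. Now look at the right side. C1-C9 drops to a single bond, C2-C7 drops to a single bond, and C8-O3 drops to a single bond, while C9-C2 rises to a double bond. What have you built? A six-membered ring holding one oxygen, with the sulfur ring on C1 and the fluoromethyl group on C8.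

As drawn, from left to right, this step is a hetero-Diels-Alder reaction of a diene with a heterodienophile. The saddle point in question is endo.

So how high is the climb to that saddle point? And can one saddle point carry several barriers, each of them correct? You need to fix your terms before you quote anything: the setting, unless another is named: electronic energy, ωB97M-V/def2-TZVP//B3LYP-D3(BJ)/def2-SVP, the gas phase, with a barrier measured from the separated molecules. For this endo saddle point, the calculation finds a barrier that comes to 24.8 kcal/mol in electronic energy above the separated molecules at ωB97M-V/def2-TZVP//B3LYP-D3(BJ)/def2-SVP in the gas phase.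

What do other levels make of the very same saddle point? One set of structures, the saddle point and the minima on both sides as optimised at B3LYP-D3(BJ)/def2-SVP, gives a barrier in electronic energy above the separated molecules in the gas phase of 19.6 kcal/mol at B3LYP-D3(BJ)/def2-SVP, 28.1 kcal/mol at B3LYP/6-31G(d), 17.4 kcal/mol at PBE0-D3(BJ)/def2-SVP, 27.3 kcal/mol at ωB97X-D/def2-TZVP and 24.8 kcal/mol at ωB97M-V/def2-TZVP.

Now read those values against the level that supplied the geometries, taking them one at a time. Set against B3LYP-D3(BJ)/def2-SVP, B3LYP/6-31G(d)//B3LYP-D3(BJ)/def2-SVP raises the barrier, counted from the separated molecules, by 8.5 kcal/mol; both barriers are in electronic energy in the gas phase. What about the next one? Set against B3LYP-D3(BJ)/def2-SVP, PBE0-D3(BJ)/def2-SVP//B3LYP-D3(BJ)/def2-SVP lowers the barrier, counted from the separated molecules, by 2.2 kcal/mol; both barriers are in electronic energy in the gas phase. And the third? Set against B3LYP-D3(BJ)/def2-SVP, ωB97X-D/def2-TZVP//B3LYP-D3(BJ)/def2-SVP raises the barrier, counted from the separated molecules, by 7.7 kcal/mol; both barriers are in electronic energy in the gas phase.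

Finally, where does the step lead, once the ring is closed? The geometry's own level yields a reaction energy of -15.3 kcal/mol in electronic energy between the minima at the two ends of the path at B3LYP-D3(BJ)/def2-SVP in the gas phase. Our starting level yields a reaction energy of -19.1 kcal/mol in electronic energy between the minima at the two ends of the path at ωB97M-V/def2-TZVP//B3LYP-D3(BJ)/def2-SVP in the gas phase.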